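The trifluoroacetyl member is `CC[C:4]#[N+:3][CH2-:2].C[C:6](C)=[CH:1]C(=O)C(F)(F)F>>CC[C:4]1=[N:3][CH2:2][C@H:1](C(=O)C(F)(F)F)[C:6]1(C)C`, and the trifluoromethyl member is `CC[C:4]#[N+:3][CH2-:2].C[C:6](C)=[CH:1]C(F)(F)F>>CC[C:4]1=[N:3][CH2:2][C@@H:1](C(F)(F)F)[C:6]1(C)C`.

The pair shown is made of two reactions of a single class: each time, from left to right as drawn, a 1,3-dipolar cycloaddition of a nitrile ylide to an alkene.

Both members start from the same nitrile ylide, `[CH2-:2][N+:3]#[C:4]CC`: an ethyl group sits on C4, C4 is triple-bonded to N3, which carries the positive charge, and N3 is joined to the methylene carbon C2, which carries the negative charge. The other molecule on the left-hand side is an alkene with its double bond between C6 and C1. C6 carries two methyl groups, and C1 carries one hydrogen and the group that differs. The trifluoroacetyl member has `CC(C)=CC(=O)C(F)(F)F` here, the trifluoromethyl member `CC(C)=CC(F)(F)F`.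

Each right-hand side is a single neutral molecule with a five-membered ring. That ring is made of C4, N3, C2, C1 and C6. Two bonds form: C4-C6 and C2-C1. C6-C1 drops to a single bond. The triple bond at the nitrogen is a double bond on the right-hand side, and both formal charges are gone.

The changed group stands on C1 on each side, an atom whose bonds change. In the trifluoroacetyl member a carbonyl carbon is bonded to C1, and it carries the oxygen and a carbon with three fluorines. In the trifluoromethyl member the carbon with three fluorines is bonded straight to C1.

For both members the reaction energy is taken between the separate, relaxed molecules of the two sides, right-hand side less left-hand side; reactants and products keep the structures optimised at B3LYP-D3(BJ)/def2-SVP, at whichever level their energy is computed; neither the kind of energy nor the medium changes: each number is an electronic reaction energy in the gas phase; a difference of 1.0 kcal/mol or less is too close to call; above that, the lower reaction energy is the more negative or less positive one.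

At B3LYP-D3(BJ)/def2-SVP the trifluoroacetyl member shows a reaction energy of -65.9 kcal/mol, the trifluoromethyl member one of -72.2 kcal/mol: a difference of 6.3 kcal/mol, and the trifluoromethyl member lies lower.

The reaction energies at ωB97M-V/def2-TZVP are -73.2 kcal/mol (the trifluoroacetyl member) and -78.4 kcal/mol (the trifluoromethyl member); the two differ by 5.2 kcal/mol, with the trifluoromethyl member the lower.

The trifluoromethyl member's reaction energy less the trifluoroacetyl member's equals the energy of an exchange on paper, in which the trifluoromethyl member's reaction runs forwards and the trifluoroacetyl member's backwards.

The shifts from B3LYP-D3(BJ)/def2-SVP to ωB97M-V/def2-TZVP are -7.3 kcal/mol (the trifluoroacetyl member) and -6.2 kcal/mol (the trifluoromethyl member); with its sign, the difference is -6.3 kcal/mol before and -5.2 kcal/mol after the change, 1.1 kcal/mol apart.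

In this class, where 328 pairs of 315 reactions are counted, a pair's difference changes by a median of 0.5 kcal/mol, against 6.4 kcal/mol for a reaction energy alone, both as sizes; in eight pairs out of ten the change is 1.1 kcal/mol or less; for the 225 pairs that can be ranked at B3LYP-D3(BJ)/def2-SVP, the ranking at ωB97M-V/def2-TZVP is the same in 201, reversed in none and too close to call in 24; the pairs counted for the class include this pair.

In the case of one more pair from this class, take the difference at ωB97M-V/def2-TZVP to be its value at B3LYP-D3(BJ)/def2-SVP: within 1.1 kcal/mol of that value eight times out of ten; of the 225 ranked pairs the ranking survives in 201; a difference changes by 0.5 kcal/mol in the median, a reaction energy on its own shifts by 6.4 kcal/mol: at least twice as much; whether either level is right in itself, these counts do not say.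

The rule, applied to this pair, misses by 1.1 kcal/mol, within the 1.1 kcal/mol allowed; the ranking is the same both times: the trifluoromethyl member lies lower at B3LYP-D3(BJ)/def2-SVP and at ωB97M-V/def2-TZVP.

How often such an estimate holds was counted on some computed cases of the class; for further cases it may hold less often.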